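Groups around the reacting atoms, straight off the drawing of `O=C[C@H]1C[C@H:6]2[CH:1]=[N:8][C@@H:7]1[N:4]=[N:9]2>>O=C[C@H]1C[CH:6]=[CH:1][N:8]=[CH:7]1.[N:9]#[N:4]`: C6 and C7 each carry one hydrogen and no other substituent. C6 is bonded to N9, to C1 and to a ring methylene. C7 is bonded to N4, to N8 and to a ring carbon, and that ring carbon bears the formyl group. The formyl group therefore stands one atom away from C7, while the methylene stands next to C6. C1 carries one hydrogen and sits between C6 and N8. The formyl group is the one substituent on the whole skeleton, and it appears unchanged on both sides of the arrow.

As drawn, from left to right, this step is a retro-Diels-Alder loss of dinitrogen from the bicyclic adduct of an azine and an alkene.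

Now the skeleton. The reactant `O=C[C@H]1C[C@H:6]2[CH:1]=[N:8][C@@H:7]1[N:4]=[N:9]2` has eight ring atoms, with C6 and C7 as bridgeheads, linked by three bridges of two atoms each. One bridge is N4 and N9, joined by a double bond. Another is C1 and N8, also joined by a double bond. The third is the methylene and the formyl-bearing carbon. Any two of these bridges, along with C6 and C7, make a six-membered ring.

Next, the bookkeeping of the bonds. Two bonds break: C6-N9 and N4-C7. These are the two links that tie the nitrogen bridge to the bridgeheads. N4 and N9 leave as dinitrogen, `[N:9]#[N:4]`, and N9-N4 rises to a triple bond. What remains is one six-membered ring, `O=C[C@@H]1[CH:7]=[N:8][CH:1]=[CH:6]C1`, made of C6, C1, N8, C7, the formyl-bearing carbon and the methylene. Inside that ring, C6-C1 rises to a double bond, C7-N8 rises to a double bond, and N8-C1 drops to a single bond. C6 and C7 are stereocentres in the drawing of the reactant, and both end as doubly bonded ring atoms with one hydrogen each. The formyl-bearing carbon remains a stereocentre in the product ring, now between C7 and the methylene, with the new double bond C6-C1 on the far side of that methylene.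

Energies are electronic, at B3LYP-D3(BJ)/def2-SVP in the gas phase, counted from the minimum at the reactant end of the path; how far a bond has come means the share made of its change in Wiberg bond order between the path's two ends. The step has a barrier of 7.7 kcal/mol and a reaction energy of -31.8 kcal/mol. The saddle point has C6-N9 at 1.86 Å (bond order 0.56) and N4-C7 at 1.80 Å (bond order 0.59). On the mean the two breaking bonds have come 39% of their way at the saddle point; the 376 steps of its class computed alike show a median of 39%, eight of ten between 36% and 42%: this step lies inside that span. These steps split at their median reaction energy, -35.3 kcal/mol: the more downhill half has its saddle points at a median of 38%, the other half at 39%: within a point of each other: in this class the two halves do not part; this step is of the less downhill half. Three classes, computed alike and ordered by their median reaction energies, each with that median and, behind it, the median of how far the bonds have come at its saddle points: this step's class, 376 steps: -35.3 kcal/mol, 39%; a retro-Diels-Alder loss of dinitrogen from a 3,6-dihydropyridazine to a diene, 337 steps: -31.5 kcal/mol, 39%; a four-centre beta-elimination of a 2-substituted ethylsilane, 117 steps: -7.2 kcal/mol, 54%. A next step of this step's class has 3 points to allow for around the class's median: eight of ten or more of its steps keep within that.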